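What does it take for this radical step to go: `c1cc(Cl)c(F)cc1C(=O)N(c1cnc(n[c:4]1)Cl)C[CH:2]=[CH2:3]>>c1c(c(F)cc(c1)C(=O)N1C[CH:2][CH2:3][c:4]2c1cnc(n2)Cl)Cl`?

Let us read the drawing together. C4 is a ring carbon with no hydrogen, and it bears the radical. Its neighbours are a ring nitrogen and the ring carbon that carries the amide nitrogen. That ring holds two nitrogens, with a chlorine on the carbon between them. The amide nitrogen bears the carbonyl group, whose carbon carries a benzene ring with chlorine and fluorine on it. The amide nitrogen also bears the allyl group: a methylene group, then the alkene carbon C2, then the terminal carbon C3. Comparing the two sides, C3-C4 forms and C3-C2 turns into a single bond, and the product carries its radical on C2.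

As drawn, the step is an attack of an aryl radical on an allyl group that makes a six-membered ring.

The forecaster reasoned that a very reactive radical adding to a pi bond would release much energy. The transition state should then be early, with a long forming bond and an alkene only slightly stretched. The forecaster thought the electron-poor ring would help a little. The forecaster argued that the short tether would work against the closure. From these points the forecaster inferred one figure for the barrier and one for the forming bond.

Now, how long are the two bonds at the saddle point? The calculation shows C3-C4 of length 2.28 Å in the transition state and a C3-C2 distance of 1.35 Å at the saddle point. The guess of 2.30 Å for C3-C4 turned out 0.02 Å too long. For comparison, the alkene bond of the reactant shows a C3-C2 length of 1.32 Å at the reactant end of the path. The new ring shows a C3-C4 distance of 1.50 Å at the end of the path and a C3-C2 distance of 1.49 Å at the product end of the path.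

How high is the climb? Both energies and geometries stem from the neural network potential OrbMol v2. Note that the scale is gas-phase electronic energy, from the path's first minimum. The closure meets a 6.4 kcal/mol barrier. On this height, the blind forecast of 7.0 kcal/mol for the barrier lay 0.6 kcal/mol too high. For the step as a whole, the calculation arrives at a reaction energy that comes to -36.5 kcal/mol between the minima at either end. The path was traced from a single starting conformer. The potential aims to copy ωB97M-V/def2-TZVPD.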